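Let us read the drawing from the reacting atoms outward: `C(/C)(=C\c1occc1)C(=O)c1c([c:1]c(oc1=O)CCC/C=C/NC(OC)=O)OC[CH:3]=[CH2:7]>>O=C(OC)N/C=C/CCCc1[c:1]2c(OC[CH:3][CH2:7]2)c(C(/C(=C\c2occc2)C)=O)c(=O)o1`. The core is a six-membered ring with one ring oxygen and a carbonyl group beside it. C1 is a carbon of that ring; it carries no hydrogen and holds the unpaired electron. One neighbour of C1 bears the alkyl chain that runs on to the carbamate, and the other neighbour bears the ether oxygen. From that oxygen a methylene group leads to C3, and C3 is double-bonded to C7, the terminal methylene carbon.

The drawing shows an attack of an aryl radical on an allyl group that makes a six-membered ring. On the board we need one new bond, C7-C1, and no bond breaks. C7-C3 becomes single, and in the product the unpaired electron sits on C3, inside the new ring.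

So we have some questions to put. How close are C7 and C1 at the transition state? What has happened to the double bond there? How large is the barrier, and where does the step finish?

For the forming bond, the saddle point shows C7-C1 measuring 2.42 Å in the transition structure. And the alkene? In the reactant we read C7-C3 at 1.32 Å at the start of the path, and the saddle point has C7-C3 at 1.34 Å at the transition state. The product gives us C7-C1 at 1.51 Å at the product end of the path, beside C7-C3 measuring 1.48 Å at the path's product end.

For the energies, counting starts at the path's first minimum, in gas-phase free energy (298 K, 1 atm, Grimme's treatment of low modes). Both energies and geometries were obtained with a neural network potential named OrbMol v2. This step has a barrier that comes to 5.1 kcal/mol. Where does it finish? We close the board with a -39.0 kcal/mol reaction energy from one end of the path to the other. A single starting conformer lies behind the barrier. The potential imitates ωB97M-V with def2-TZVPD.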